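`C[C@H]1[C@H](C=O)[C@:2]2(C)[N:1]=[N:6][C@H:7]1[N:4]=[N:5]2`

Today you start from two bonds, C2-N5 and N4-C7, in `C[C@H]1[C@H](C=O)[C@:2]2(C)[N:1]=[N:6][C@H:7]1[N:4]=[N:5]2>>C[C@H]1[C@H](C=O)[C:2](C)=[N:1][N:6]=[CH:7]1.[N:4]#[N:5]`. As drawn, from left to right, this step is a retro-Diels-Alder loss of dinitrogen from the bicyclic adduct of an azine and an alkene. What does the reactant look like? It is a bicycle with C2 and C7 as its bridgeheads, and three bridges of two atoms each run between them. N1 and N6, doubly bonded to each other, form one bridge, and N4 and N5, also doubly bonded, form the second. Two ring carbons form the third: the one bonded to C2 bears an aldehyde group, and the one bonded to C7 bears a methyl group. What sits at the reacting carbons? C2 carries a methyl group and C7 a hydrogen. What has to break? C2-N5 and N4-C7 both break, and N4 and N5 are lost as dinitrogen, with N5-N4 rising to a triple bond. What has to be made? No bond joins two atoms that were apart. In the six-membered ring of `C[C:2]1=[N:1][N:6]=[CH:7][C@@H](C)[C@@H]1C=O`, C2-N1 rises to a double bond, C7-N6 rises to a double bond, and N6-N1 drops to a single bond. Geometries from B3LYP-D3(BJ)/def2-SVP; on them electronic energies in the gas phase, barriers from the reactant at its lowest located minimum. This step's barrier is 9.5 kcal/mol at B3LYP-D3(BJ)/def2-SVP and 12.5 kcal/mol at ωB97M-V/def2-TZVP: it moves by +3.0 kcal/mol. Of its class 376 steps are computed alike: for them that move has a median of +3.3 kcal/mol, and eight of ten lie between +2.8 kcal/mol and +3.8 kcal/mol: this step lies inside that span. Take the barrier at B3LYP-D3(BJ)/def2-SVP of a next step computed alike and add the median of its class; the barrier at ωB97M-V/def2-TZVP should lie within 0.5 kcal/mol of that: it held in eight of ten or more of these steps. Taken as it is, this step's barrier at B3LYP-D3(BJ)/def2-SVP misses the one at ωB97M-V/def2-TZVP by 3.0 kcal/mol; with the median added it reads 12.8 kcal/mol and misses by 0.3 kcal/mol: within the allowance. This step is one of the 376 steps counted.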